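`C[C@:2]12C[C@H:6]1[C@H:4]1N[C@H:5]12`

The bonds of this step change in a ring of four atoms at the saddle point, C2, C6, C4 and C5, and you can read the reaction as drawn: `C[C@:2]12C[C@H:6]1[C@H:4]1N[C@H:5]12>>C[C:2]1=[CH:5]N[CH:4]=[CH:6]C1`. The steps classed with this one are steps that start from one molecule, taken from two public data sets and computed anew; they share one pattern of bonds with it: two carbon-carbon bonds break and two carbon-carbon single bonds become double bonds. The sorting looks at the changing bonds and at which of them share an atom, at nothing beyond in the molecule; the members hold up to 10 non-hydrogen atoms.

What do you have in the reactant? You have a saturated tricycle that holds two three-membered rings. One is a cyclopropane of C2, C6 and a methylene carbon; the other is an aziridine of C4, C5 and a nitrogen that bears a hydrogen. Two single bonds link these rings, C2-C5 and C6-C4. What sits on the reacting atoms? C2 is a quaternary carbon and carries the methyl group and the methylene carbon. C6 carries one hydrogen and that same methylene carbon. C4 and C5 each carry one hydrogen and the nitrogen. Which bonds are lost? C2-C6 breaks in the cyclopropane, and C4-C5 breaks in the aziridine. Which bonds change their order? C2-C5 rises to a double bond, and C6-C4 rises to a double bond. What do you get? The product is a dihydropyridine, `C[C:2]1=[CH:5]N[CH:4]=[CH:6]C1`, with a new six-membered ring in which the nitrogen stands between C5 and C4 and the methylene carbon between C2 and C6. C2 now bears the methyl group as a doubly bonded ring carbon, while C5, C4 and C6 are doubly bonded ring carbons with one hydrogen each.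

The two barriers are taken from the minimum at the reactant end of the path; one level serves throughout, B3LYP-D3(BJ)/def2-SVP, for geometries and harmonic frequencies too; free energies are for an ideal gas at 1 atm, 298.15 K; in this class one molecule passes through the saddle point. Three terms lead from the electronic barrier to the free energy of activation: zero-point energy, thermal enthalpy, and minus the temperature times the entropy, each as a change. This step has an electronic barrier of 50.8 kcal/mol; in free energy it stands at 47.8 kcal/mol: a correction of -3.0 kcal/mol. One molecule keeps its translation and nearly all its rotation: the entropy term alone comes to -1.0 kcal/mol. In the 63 steps counted for this class the median correction is -3.3 kcal/mol, four in five from -5.0 kcal/mol to -1.7 kcal/mol; this step's correction lies inside that range. For a further step of the class: its electronic barrier less 3.3 kcal/mol, margin 1.7 kcal/mol: enough in at least four of five counted steps. On this step the rule predicts 47.5 kcal/mol, the calculation finds 47.8 kcal/mol, 0.3 kcal/mol away, inside the margin.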